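`O=[N+]([O-])c1cccc(-c2ccc[c:6]([N:2]=[N+:1]=[N-:3])[n:7]2)c1`

On C6 of the pyridine ring in `O=[N+]([O-])c1cccc(-c2ccc[c:6]([N:2]=[N+:1]=[N-:3])[n:7]2)c1` sits an azide group, attached through N2, with N1 as its central nitrogen, drawn with a positive formal charge, and N3 as its terminal nitrogen, drawn with a negative one. Next to C6 stands the ring nitrogen N7, which carries no substituent and no formal charge as drawn. On the other side of N7 lies an unlabelled ring carbon, and this carbon bears a phenyl ring with a nitro group meta to the bond between the two rings. The three remaining positions of the pyridine ring are carbons that carry hydrogen. The aryl group thus stands one bond from N7 and outside the set of reacting atoms, which are C6, N7 and the three azide nitrogens.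

The reaction is an intramolecular ring closure: the terminal nitrogen N3 bonds to the ring nitrogen N7, so the new bond N7-N3 forms, C6-N2 gains double-bond character, and no bond breaks as drawn. The product `O=[N+]([O-])c1cccc(-c2ccc[c:6]3[n:2][n:1][n:3][n:7]23)c1` holds no azide group. It is a bicycle in which a five-membered ring of one carbon and four nitrogens is fused to a six-membered ring. The new ring runs from C6 through N2, N1, N3 and N7 back to C6, and the two rings share C6 and N7. N7 has two ring neighbours in the reactant and three in the product, where it stands at the ring fusion. The aryl-bearing carbon remains bonded to N7, so the aryl group stays on the six-membered ring, next to that fusion nitrogen. The nitro group remains meta on the phenyl ring, unchanged as drawn, and the three carbons that carry hydrogen stay in the six-membered ring.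

A card of this reaction's class is counted over 40 reactions that we have computed ourselves, each with a path that joins its two ends; each is, as drawn, an azide-tetrazole ring closure; all of them start from a 2-azidopyridine with a group at position 6. At ωB97M-V/def2-TZVP//B3LYP-D3(BJ)/def2-SVP in the gas phase, all energies are electronic; a barrier counts from the minimum at the reactant end of the path. From 19.6 kcal/mol to 22.3 kcal/mol run the middle eight tenths of the card's barriers; the median of all is 20.2 kcal/mol. Tried on its own members, each left out in turn, the median of the others misses the calculated barrier by 0.9 kcal/mol on the mean; 88% of these estimates lie within two kcal/mol. Left out in its turn, this reaction is given 20.2 kcal/mol. The calculation gives a barrier of 20.5 kcal/mol. That lies inside the span of the card's middle eight tenths. At 0.3 kcal/mol too low, the estimate's miss is smaller than the card's mean error of 0.9 kcal/mol. At the saddle point, for N7-N3 the card's middle eight tenths run from 1.89 Å to 1.98 Å, the card's estimate is 1.96 Å, the calculated length 1.95 Å. The saddle point is early, judged by how far the bond changes have come.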